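At the reactant end of the path stand two separate molecules, with every bond still as drawn: `CC(=O)[N-:6][N+:1](C)=[CH2:7]` and `C[C:8]#[C:9]CC#N`. The molecule with two nitrogen atoms carries an acetyl group on N6, which bears a formal negative charge. Its neighbour N1 bears a formal positive charge and a methyl group, and N1 is joined to the methylene carbon C7 by a double bond. The other molecule holds a triple bond between C8 and C9; C8 carries a methyl group and C9 a cyanomethyl group. The reaction as drawn is `CC(=O)[N-:6][N+:1](C)=[CH2:7].C[C:8]#[C:9]CC#N>>CC(=O)[N:6]1[N:1](C)[CH2:7][C:9](CC#N)=[C:8]1C`.

As drawn, from left to right, this step is a 1,3-dipolar cycloaddition of an azomethine imine to an alkyne.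

The drawing pairs the two ends of the chain N6, N1, C7 with the two triply bonded carbons: C7 goes to C9 and N6 goes to C8. Two bonds form, C7-C9 and N6-C8. C7-N1 drops to a single bond. C9-C8 is drawn triple on the left and double on the right. The acetyl group stays on N6, the methyl group on N1 and the cyanomethyl group on C9. The drawn product `CC(=O)N1C(C)=C(CC#N)CN1C` holds a five-membered ring.

From here on, energies are given in electronic energy at B3LYP-D3(BJ)/def2-SVP in the gas phase and a barrier is counted from the complex of the two partners, unless something else is named. Likewise, bond orders are Wiberg bond orders in the IAO basis and charges are IAO charges.

Where does the transition state lie? The transition state comes at 33% of the stretch of the path in which the bonds change. The atom pairs to look at there are C7 with C9 and N6 with C8: the point at 33% of the stretch of the path in which the bonds change has an electronic energy at B3LYP-D3(BJ)/def2-SVP in the gas phase of 14.6 kcal/mol above the complex of the two partners, with 2.17 Å for C7-C9 (bond order 0.33), 2.39 Å for N6-C8 (0.23).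

How far have the bond changes come at this transition state? Judged by how far the bond changes have come at the transition state, 27% on average (under 40% early, over 60% late), the transition state is early; the per cent of the stretch says where it lies on the way, which is another measure. In the calculation, the path has a single stage.

How high is the climb to the transition state? The calculation gives a barrier that comes to 14.6 kcal/mol above the complex of the two partners, in electronic energy at B3LYP-D3(BJ)/def2-SVP in the gas phase. Beside it stands a barrier that comes to 17.8 kcal/mol above the complex of the two partners, in electronic energy at ωB97M-V/def2-TZVP//B3LYP-D3(BJ)/def2-SVP in the gas phase.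

The same two atom pairs, C7 with C9 and N6 with C8, are the ones to read at the next point of the path: the point at 75% of the stretch of the path in which the bonds change has an electronic energy at B3LYP-D3(BJ)/def2-SVP in the gas phase of 10.9 kcal/mol below the complex of the two partners, with 1.57 Å for C7-C9 (bond order 0.91), 1.93 Å for N6-C8 (0.69).

From the point at 75% of that stretch the energy has 41.9 kcal/mol yet to fall to the minimum at the product end of the path. The computed path has a -52.8 kcal/mol reaction energy between the minima at the two ends of the path, in electronic energy at B3LYP-D3(BJ)/def2-SVP in the gas phase.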